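The question is how high the barrier of the step below lies, how long its two breaking bonds are at the transition state, and where that transition state stands along the path. The forecaster could see the structures, the bonds that change, the level, the medium and what was asked, while every number of the calculation stayed hidden from it. The step as drawn is `CC(=O)c1ccc([C@H:7]2[CH:1]=[CH:5][CH2:8][O:3][S@@:9]2=O)cc1>>CC(=O)c1ccc(/[CH:7]=[CH:1]\[CH:5]=[CH2:8])cc1.O=[S:9]=[O:3]`. The step drawn here, read from left to right, is a retro-hetero-Diels-Alder loss of sulfur dioxide from a sultine to a diene.

The ring of the reactant holds six atoms: C7, C1, C5, C8, O3 and S9. S9 carries a further oxygen, and C7 carries an aryl ring with an acetyl group. C1 and C5 share the double bond of the ring. The two bonds that break are C7-S9 and C8-O3. C7-C1 and C5-C8 each rise to a double bond, C1-C5 drops to a single bond, and O3-S9 rises to a double bond in the departing sulfur dioxide.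

The forecaster reasoned that the carbon-sulfur bond was long and weak. It reasoned that partial radical or cationic character at C7 would spread into the aryl ring and the emerging diene, so this bond should be the more stretched of the two. The forecaster judged the carbon-oxygen bond at the methylene C8 to be shorter and stronger, so that bond should stretch less. The forecaster assumed that the step would be strongly exergonic because sulfur dioxide would leave easily and the diene would gain conjugation with the aryl ring. The forecaster concluded that the transition state should be central. The forecaster reasoned that this ring should open under mild warming, and that the aryl conjugation should lower the barrier somewhat.

The calculation locates a transition state with a single imaginary frequency of 398i cm-1, and the path has a single stage. On the sulfur side the path runs from C7-S9 measuring 1.89 Å at the reactant end of the path to C7-S9 measuring 2.40 Å at the transition state. The forecast of 2.45 Å for C7-S9 is 0.05 Å longer than the calculated value and counts as a hit. On the oxygen side it runs from C8-O3 measuring 1.43 Å at the reactant end of the path to C8-O3 measuring 1.91 Å at the transition state. The forecast of 1.95 Å for C8-O3 is 0.04 Å longer than the calculated value and counts as a hit. At the saddle point itself, C7-S9 makes up 17% of the stretching of the two breaking bonds in the imaginary mode, and C8-O3 makes up 83% of the stretching of the two breaking bonds in the imaginary mode.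

The next question is how far each bond has come. Bond orders are Wiberg bond orders in the IAO basis and charges are IAO charges, at B3LYP-D3(BJ)/def2-SVP. The two breaking bonds appear as C7-S9 with a bond order of 0.33 at the transition state and C8-O3 with a bond order of 0.44. Beside them stand C7-C1 with a bond order of 1.34, C5-C8 with a bond order of 1.37 and O3-S9 with a bond order of 1.10. The old double bond of the ring stands as C1-C5 with a bond order of 1.48. Two of the atoms that leave as sulfur dioxide show O3 with a charge of -0.56 e at the reactant end of the path and S9 with a charge of 1.23 e. The saddle point has O3 with a charge of -0.66 e at the transition state and S9 with a charge of 1.24 e. In terms of progress, C7-S9 stands at 61% of its change in bond order, and C8-O3 stands at 54% of its change in bond order. The two breaking bonds have made 57% of their change in bond order on average. The blind forecast that the transition state would be central holds: the transition state is central.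

Energy comes last. What follows is free energy (harmonic, 1 M) at ωB97M-V/def2-TZVP on geometries from B3LYP-D3(BJ)/def2-SVP in the gas phase wherever nothing else is named, with each barrier counted from the minimum at the reactant end of the path. This step's numbers are for its endo transition state. The climb from the ring to the saddle point comes out as a barrier of 27.0 kcal/mol in free energy (harmonic, 1 M) above the minimum at the reactant end of the path at ωB97M-V/def2-TZVP//B3LYP-D3(BJ)/def2-SVP in the gas phase. The blind forecast of 23.0 kcal/mol for the barrier in free energy (harmonic, 1 M) above the minimum at the reactant end of the path at ωB97M-V/def2-TZVP//B3LYP-D3(BJ)/def2-SVP in the gas phase lies 4.0 kcal/mol under the calculated value.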